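A: Start from the reactant as drawn, `[H]/N=[CH:8]\[C:2](=[O:3])[N:5](C)CC`. The carbonyl carbon C2 sits between the imine carbon C8 and the amide nitrogen N5. C2 carries the oxygen O3, and N5 carries a methyl and an ethyl group. C8 carries one hydrogen and is doubly bonded to an imine nitrogen that bears a hydrogen of its own.

B: And the products?

A: `[O+:3]#[C-:2]` and `[H]/N=[CH:8]\[N:5](C)CC`. C2 leaves with O3. C2-C8 breaks, N5-C2 breaks, and N5-C8 forms. The methyl and ethyl groups stay on N5, and the imine end is drawn as it was.

B: So N5 passes from C2 to C8 while C2 is expelled. What do the reacting atoms look like at the saddle point?

A: C2, N5 and C8 form a three-membered ring there, and O3 hangs outside it on C2.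

B: Where were the geometries found?

A: The saddle point and the minima on both sides were optimised at B3LYP-D3(BJ)/def2-SVP in the gas phase. The other two levels are single points on those structures.

B: Then two things are open. How high is the barrier, and what does the number do when the level is changed?

A: The convention comes before any number: unless something else is named, an energy here is an electronic energy at B3LYP-D3(BJ)/def2-SVP in the gas phase, and a barrier is counted from the minimum at the reactant end of the path.

B: Give me the shifts, then the barriers themselves.

A: For one change of level, set against B3LYP-D3(BJ)/def2-SVP, M06-2X/def2-TZVP//B3LYP-D3(BJ)/def2-SVP moves the barrier, counted from the minimum at the reactant end of the path, by 0.2 kcal/mol, which counts as about the same, both in electronic energy in the gas phase.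

B: And the other?

A: There, set against B3LYP-D3(BJ)/def2-SVP, ωB97M-V/def2-TZVP//B3LYP-D3(BJ)/def2-SVP moves the barrier, counted from the minimum at the reactant end of the path, by 0.8 kcal/mol, which counts as about the same, both in electronic energy in the gas phase.

B: Now the barriers, in that order of levels.

A: For the expulsion of C2 and O3, with the saddle point and the minima on both sides kept as optimised at B3LYP-D3(BJ)/def2-SVP, the barrier in electronic energy above the minimum at the reactant end of the path in the gas phase comes to 78.1 kcal/mol at B3LYP-D3(BJ)/def2-SVP, 77.9 kcal/mol at M06-2X/def2-TZVP and 79.0 kcal/mol at ωB97M-V/def2-TZVP.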